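`C/[N:8]=[C:4](\C)[CH-:9][N+:7]#[C:6]c1cccc([N+](=O)[O-])c1`

The bonds to account for are C6-N8, C9-C4, C6-N7 and C4-N8, in `C/[N:8]=[C:4](\C)[CH-:9][N+:7]#[C:6]c1cccc([N+](=O)[O-])c1>>C[n:8]1[c:4](C)[cH:9][n:7][c:6]1-c1cccc([N+](=O)[O-])c1`. As drawn, from left to right, this step is a ring closure of a C-imidoyl nitrile ylide to an imidazole. Of these four, C6-N8 is the one new connection; the other three join atoms that are already bonded in the reactant, and no bond breaks.

The reactant is an open chain of five labelled atoms, running N8, C4, C9, N7, C6, with no bond between its two ends. N8 carries a methyl group and is double-bonded to C4. C4 carries another methyl group and is singly bonded to C9. C9 carries one hydrogen and a formal negative charge. N7 carries a formal positive charge and has no substituent of its own: it stands between C9 and C6 and is triple-bonded to C6. C6 carries the aryl group, a phenyl ring with a nitro group meta to the point of attachment. The nitro group keeps its formal charges on both sides of the arrow. No hydrogen changes its atom, and both methyl groups and the aryl group remain on the atoms that carry them in the reactant.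

The chain closes when N8 bonds to C6: C6-N8 forms. In the same step, with the product drawn in localised bonds, C4-N8 drops to a single bond, C9-C4 rises to a double bond, and C6-N7 drops from a triple to a double bond. What is new in the product is the five-membered imidazole ring, in which N8 bears its methyl group and two ring bonds, and in which the formal charges of C9 and N7 are gone.

Counted from the reactant at its lowest located minimum; in this class one molecule passes through the saddle point; all at B3LYP-D3(BJ)/def2-SVP, geometries and harmonic frequencies too, as an ideal gas at 298.15 K and 1 atm. Added here are the changes in zero-point energy and thermal enthalpy and the entropy term, which is minus the temperature times the change in entropy. 1.4 kcal/mol in electronic energy, 1.4 kcal/mol in free energy: a correction of 0.0 kcal/mol. 43 reactions of the class are counted: their median correction is +0.7 kcal/mol, and four of five run from +0.2 kcal/mol to +1.1 kcal/mol; here it lies under that range. Among these reactions a correction of +0.7 kcal/mol brought the electronic barrier to the one in free energy, within a margin of 0.5 kcal/mol, in at least four cases in five. Here: 2.1 kcal/mol by the sum, 1.4 kcal/mol by the calculation: 0.7 kcal/mol apart, outside the margin.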